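`N#CC[N:7]=[N+:2]=[N-:3].C[C:5]#[C:9]C1CCCC1`

Two bonds have to be made, N7-C5 and N3-C9, and as drawn none has to be broken: `N#CC[N:7]=[N+:2]=[N-:3].C[C:5]#[C:9]C1CCCC1>>C[c:5]1[n:7](CC#N)[n:2][n:3][c:9]1C1CCCC1`. The azide `N#CC[N:7]=[N+:2]=[N-:3]` is a chain of three nitrogens. N7 is bonded to the methylene carbon that carries the cyano group, N2 is the central nitrogen with the formal positive charge, and N3 is the terminal nitrogen with the formal negative charge. In the alkyne `C[C:5]#[C:9]C1CCCC1`, C5 and C9 are joined by the triple bond; C5 carries a methyl group and C9 a cyclopentyl ring. As drawn, from left to right, this step is a 1,3-dipolar cycloaddition of an azide to an alkyne.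

Each end of the azide chain is paired with one carbon of the triple bond: N7 with C5 and N3 with C9. The product `C[c:5]1[c:9](C2CCCC2)[n:3][n:2][n:7]1CC#N` holds a new ring of five atoms. That ring runs N7, N2, N3, C9, C5 and back to N7, with two carbons and three nitrogens. The methyl group on C5 stands next to N7, which keeps its methylene carbon and cyano group, and the cyclopentyl ring on C9 stands next to N3. N2-N3 and C5-C9 are both bonds of that ring, and the formal charges of N2 and N3 are gone from the drawing.

Energies and bond orders now enter. Energies are given in electronic energy at B3LYP-D3(BJ)/def2-SVP in the gas phase and a barrier is counted from the complex of the two partners, unless something else is named. The charges are IAO charges and the bond orders are of Wiberg's kind, in the IAO basis. The atoms to watch on the climb are N7 and C5, and N3 and C9: once 24% of the stretch of the path in which the bonds change lies behind, the electronic energy at B3LYP-D3(BJ)/def2-SVP in the gas phase has come to 20.0 kcal/mol above the complex of the two partners; N7-C5 measures 2.31 Å (bond order 0.20), N3-C9 measures 2.19 Å (0.26).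

Where does the transition state lie? 28% of the stretch of the path in which the bonds change lies before the transition state.

How far have the two forming bonds come there, by bond order? The two forming bonds have made 21% of their change in bond order at the transition state, on average: by that measure (under 40% early, over 60% late) it is early; where it lies on the way, in per cent of the stretch, is another measure.

How high does it stand? The calculation gives a 20.2 kcal/mol barrier at B3LYP-D3(BJ)/def2-SVP in the gas phase, in electronic energy, above the complex of the two partners. Beside that figure stands a 23.9 kcal/mol barrier at ωB97M-V/def2-TZVP//B3LYP-D3(BJ)/def2-SVP in the gas phase, in electronic energy, above the complex of the two partners.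

Along the path the bonds change in one stage. What lengths and bond orders do N7-C5 and N3-C9 reach towards the close of the stretch in which the bonds change? Once 98% of the stretch of the path in which the bonds change lies behind, the electronic energy at B3LYP-D3(BJ)/def2-SVP in the gas phase has come to 45.6 kcal/mol below the complex of the two partners; N7-C5 measures 1.46 Å (bond order 1.14), N3-C9 measures 1.40 Å (1.24).

From the point at 98% of that stretch the energy has 21.9 kcal/mol yet to fall to the minimum at the product end of the path. The step has a reaction energy of -67.5 kcal/mol at B3LYP-D3(BJ)/def2-SVP in the gas phase, in electronic energy, between the minima at the two ends of the path.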